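I begin with what the forecaster could see. It had the two drawn molecules, the ring they make, and the list of bonds that change. It had no energy, no length, no bond order. I put myself in the same place and read the structures.

Partner A is `[CH2:7]=[C:1](F)[CH:6]=[O:9]`, which bears C1, C6, C7 and O9, and partner B is `[CH2:4]=[C:5](OC)OC`, which bears C4 and C5. In partner A the chain runs from C7 through C1 and C6 to O9. C1 bears the fluorine. In partner B the carbon C5 bears both methoxy groups, and C4 is a plain methylene end. The whole change is `F[C:1](=[CH2:7])[CH:6]=[O:9].CO[C:5](OC)=[CH2:4]>>CO[C:5]1(OC)[CH2:7][C:1](F)=[CH:6][O:9][CH2:4]1`. Two new bonds are needed. C7-C5 forms. O9-C4 forms. The product `COC1(OC)COC=C(F)C1` has a six-membered ring with one oxygen in it.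

Now the forecaster's reasoning. The forecaster pictured partner A as the electron-poor four-atom component and partner B as the electron-rich two-atom one. It reasoned that the natural pairing would join C7 to C4 and O9 to C5. The forecaster judged that the pairing asked for here should work against that polarisation. A barrier above that of a matched case was therefore expected. The forecaster thought that the mismatch should leave the transition state less lopsided. It reasoned that the carbon-carbon contact should be the tighter of the two new contacts, and that the oxygen contact should stay longer. The forecaster assumed that both partners would stay near their reactant shapes, so it expected a ring only partly made and a saddle point in the middle of the path.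

That is the forecast. I go to the calculation, geometry before energy.

I look at the carbon-carbon contact. The optimised saddle point has C7-C5 measuring 2.09 Å at the transition state. On this length, the forecast of 2.08 Å for C7-C5 was 0.01 Å too short, which counts as a hit. Next the contact to oxygen. Here I find O9-C4 measuring 1.99 Å. The forecast of 2.35 Å for O9-C4 was 0.36 Å too long.

For reference I note where these bonds end up. The path closes with C7-C5 measuring 1.54 Å at the product end of the path and O9-C4 measuring 1.41 Å.

How far have the bonds come at the saddle point? I need a convention for that: charges are IAO charges and bond orders are Wiberg bond orders in the IAO basis, at B3LYP-D3(BJ)/def2-SVP. With it, the bond order of C7-C5 at the transition state, 0.43, and that of O9-C4, 0.43, are about the same. In terms of progress, on average the two forming bonds stand at 45% of their change in bond order at the transition state. The calculation also assigns a synchronicity of 0.99 at the transition state, and along the path the bonds change in one stage. As to where the saddle point lies on the path, the blind forecast that the transition state would be central holds: the saddle point is central.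

I check the charge flow between the fragments. Partner B has given up 0.23 e of charge at the transition state.

Now the energies. A convention comes before any of them: energies are given in free energy (low modes after Grimme, 1 M) at ωB97M-V/def2-TZVP//B3LYP-D3(BJ)/def2-SVP in the gas phase, unless something else is named, and a barrier is counted from the complex of the two partners.

What does it cost to bring each partner into its shape at the saddle point? The electronic distortion energy of partner A at B3LYP-D3(BJ)/def2-SVP in the gas phase, 21.2 kcal/mol, and that of partner B, 21.1 kcal/mol, are about the same. I set these costs against what the partners get back from each other. The 21.2 kcal/mol of electronic energy to distort partner A, the 21.1 kcal/mol of electronic energy to distort partner B and the electronic interaction energy of -13.2 kcal/mol between them add up to the barrier of 29.1 kcal/mol in electronic energy above the separated molecules at B3LYP-D3(BJ)/def2-SVP in the gas phase.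

What lies at the end of the path? The ring closure comes with a -10.4 kcal/mol reaction energy in free energy (low modes after Grimme, 1 M) between the minima at the two ends of the path at ωB97M-V/def2-TZVP//B3LYP-D3(BJ)/def2-SVP in the gas phase.

One question is left, the height of the climb from the complex. The computed answer is a barrier in free energy (low modes after Grimme, 1 M) above the complex of the two partners at ωB97M-V/def2-TZVP//B3LYP-D3(BJ)/def2-SVP in the gas phase that comes to 45.9 kcal/mol. Against that number, the blind forecast of 21.0 kcal/mol for the barrier in free energy (low modes after Grimme, 1 M) above the complex of the two partners at ωB97M-V/def2-TZVP//B3LYP-D3(BJ)/def2-SVP in the gas phase was 24.9 kcal/mol too low.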